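The bonds to settle in `C[C@@H:6]1[C:3](C2OCCO2)=[CH:8][CH2:4][S:1]1(=O)=O>>C/[CH:6]=[C:3](\C1OCCO1)[CH:8]=[CH2:4].O=[S:1]=O`: C6-S1 and C4-S1 break, C6-C3 and C8-C4 each rise to a double bond, and C3-C8 drops to a single bond. No link appears between atoms that were apart in the reactant. The reactant is a five-membered cyclic sulfone with one double bond in the ring. Going round it, S1 carries two oxo oxygens and has C6 and C4 as its carbon neighbours. C6 is a stereocentre with a methyl group and one hydrogen on it. C4 is a plain methylene with two hydrogens. C3, next to C6, carries a dioxolane ring, attached through the carbon that sits between that ring's two oxygens. C8, between C3 and C4, has one hydrogen. S1 leaves with its two oxygens as sulfur dioxide. The other product is an open-chain diene. C4 is now a terminal methylene end, and at the double bond from C6 to C3 the methyl group and the dioxolane ring stand on the same side.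

A card (the numbers of one class's reactions, counted together) of this reaction's class rests on 34 reactions that we have computed ourselves; each is, as drawn, a cheletropic loss of sulfur dioxide from a 3-sulfolene to a diene; without exception they start from a 2-methyl-3-sulfolene with a group at position 3, or a 2-phenyl-3-sulfolene with a group at position 3 or 4; of each the card counts the path that forms the new stereogenic double bond in the (Z) form. Energies are electronic energies at ωB97M-V/def2-TZVP//B3LYP-D3(BJ)/def2-SVP in the gas phase; a barrier counts from the minimum at the reactant end of the path. From 31.9 kcal/mol to 37.2 kcal/mol run the middle eight tenths of the card's barriers; the median of all is 33.0 kcal/mol. How far the median of the others carries as an estimate, the members show: left out in turn and given it, they are missed by 1.5 kcal/mol on the mean; for 74% of them it lies within two kcal/mol. Made without this reaction, the estimate is 33.0 kcal/mol. The calculation on this reaction itself puts the barrier at 32.7 kcal/mol. Of the card's barriers eight in ten fill a range, and this one lies inside it. At 0.3 kcal/mol too high, the estimate's miss is smaller than the card's mean error of 1.5 kcal/mol. Of the two breaking bonds the card counts, in each reaction, the shorter and the longer; at the saddle point, in eight of ten of the card's reactions the shorter breaking bond (C4-S1 here) measures between 2.17 Å and 2.29 Å; the card's estimate is 2.21 Å, the calculated length 2.29 Å; in eight of ten of the card's reactions the longer breaking bond (C6-S1 here) measures between 2.36 Å and 2.52 Å; the card's estimate is 2.41 Å, the calculated length 2.36 Å.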